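`COc1cccc([C+]([CH:3]=[CH2:9])[CH:2]=[CH2:1])c1>>COc1cccc(C2=[CH:2][CH2:1][CH2:9][CH+:3]2)c1`

`c1cc([C+]([CH:3]=[CH2:9])[CH:2]=[CH2:1])co1>>c1cc(C2=[CH:2][CH2:1][CH2:9][CH+:3]2)co1`

Taken from left to right as drawn, each of the two reactions is a 4 pi electrocyclic ring closure of a pentadienyl cation.

The single change between the two structures is the ring on the central carbon of the five-carbon chain: a benzene ring with a methoxy group meta to the point of attachment in the 3-methoxyphenyl member, and a furan ring attached at a carbon two bonds from its oxygen in the 3-furyl member. On the left-hand side of each reaction stands an open-chain cation, whose central carbon carries the formal positive charge and two vinyl arms, one made of C2 and C1, the other of C3 and C9. On the right-hand side stands a cyclopentenyl cation, its five-membered ring made of the central carbon, C2, C1, C9 and C3. The right-hand side has one new bond: C9-C1 forms and closes the ring. No bond is gone altogether. C2-C1 drops to a single bond, and C9-C3 drops to a single bond. The bond from the central carbon to C2 is drawn double on the right-hand side, where the formal positive charge stands on C3. In both members, the ring stands on the central carbon on each side: on an atom whose bond to C2 changes, and next to C2 and C3. The oxygen atom of each group lies further off.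

Structures are not part of the comparison: reactants and products are the gas-phase ones in both media; only the medium changes; the reaction energies stay electronic and at B3LYP-D3(BJ)/def2-SVP; a reaction energy is, for both members, the difference between the reactant and the product, each at its lowest located minimum, left-hand side subtracted from right-hand side; a difference of 1.0 kcal/mol or less is too close to call; above that, the lower reaction energy is the more negative or less positive one.

The reaction energies in the gas phase are -10.1 kcal/mol (the 3-methoxyphenyl member) and -7.4 kcal/mol (the 3-furyl member); the difference comes to 2.7 kcal/mol, and the lower value belongs to the 3-methoxyphenyl member.

In a conductor-like polarizable continuum model of toluene the 3-methoxyphenyl member shows a reaction energy of -13.3 kcal/mol, the 3-furyl member one of -10.3 kcal/mol: the 3-methoxyphenyl member is lower in reaction energy by 3.0 kcal/mol.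

Run the 3-furyl member's reaction forwards and the 3-methoxyphenyl member's backwards, on paper: the energy of that exchange is the 3-furyl member's reaction energy less the 3-methoxyphenyl member's.

Putting the conductor-like model of toluene in place of the gas phase shifts the 3-methoxyphenyl member's reaction energy by -3.2 kcal/mol and the 3-furyl member's by -2.9 kcal/mol: the difference goes from +2.7 kcal/mol to +3.0 kcal/mol, a change of 0.3 kcal/mol.

From 33 reactions of this class 46 pairs were formed and counted: a pair's difference changes by a median of 1.1 kcal/mol, against 2.6 kcal/mol for a reaction energy alone, both as sizes; in eight pairs out of ten the change is 2.0 kcal/mol or less; of 44 pairs with a lower member in the gas phase, that member is still the lower in the conductor-like model of toluene in 43, the other one in none, and the call is too close in 1; the pairs counted for the class include this pair.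

If a pair is a new one of this class, estimate the difference in the conductor-like model of toluene by the one in the gas phase; eight times out of ten the two lie within 2.0 kcal/mol; in 43 of the 44 ranked pairs the lower member stays the same; a difference changes by 1.1 kcal/mol in the median, a reaction energy on its own shifts by 2.6 kcal/mol: at least twice as much; agreement between the two settings is counted; the accuracy of the continuum model is a separate matter.

In this pair the difference changes by 0.3 kcal/mol, within the rule's 2.0 kcal/mol; and the 3-methoxyphenyl member keeps the lower reaction energy from the gas phase to the conductor-like model of toluene.

How often such an estimate holds was counted on some computed cases of the class; for further cases it may hold less often.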